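Straight from the drawing, `C[c:1]1[n:4][n:3][cH:10][n:7][n:8]1.Cl[C:6]#[CH:5]>>C[C@:1]12[N:4]=[N:3][C@H:10]([N:7]=[N:8]1)[CH:5]=[C:6]2Cl`: a methyl group sits on C1 and a hydrogen on C10, while a chlorine sits on C6 and a hydrogen on C5.

As drawn, from left to right, this step is a Diels-Alder reaction of an azine with an alkyne.

The azine is a six-membered ring of C1, N4, N3, C10, N7 and N8. C1 and C10 are its two carbons, each flanked by two nitrogens, with N4-N3 linking them on one side and N8-N7 on the other. The alkyne is just C5 and C6 joined by a triple bond. Two bonds form, C1-C6 and C10-C5, each joining an alkyne carbon to a ring carbon. C6-C5 goes from a triple bond to a double bond. In the ring, C1-N4, C1-N8, N3-C10 and N7-C10 each drop to a single bond, and N4-N3 and N8-N7 each rise to a double bond. New in the product is a bicycle: C1 and C10 are bridgeheads, now four-bonded carbons, with three two-atom bridges between them, and the chlorine stands on the new carbon-carbon double bond.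

In this class two molecules meet at the saddle point; its barriers here are measured from the separated molecules, at B3LYP-D3(BJ)/def2-SVP, gas phase, on that level's own geometries and harmonic frequencies. Vibrations keep half a quantum each even at absolute zero: the zero-point energy; its change on the way to the saddle point goes into the barrier. The electronic barrier of this step, 15.7 kcal/mol, becomes 16.7 kcal/mol with zero-point energy: the correction amounts to +1.0 kcal/mol. In the 182 steps counted for this class the median correction is +1.1 kcal/mol, four in five from +0.8 kcal/mol to +1.5 kcal/mol; this step's correction lies inside that range. A margin of 0.4 kcal/mol around the electronic barrier plus 1.1 kcal/mol took in at least four in five of these steps: keep it for a further step. On this step the rule predicts 16.8 kcal/mol, the calculation finds 16.7 kcal/mol, 0.1 kcal/mol away, inside the margin.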